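What can be read off the drawing before anything is computed? The reaction is `CO/[CH:9]=[CH:5]/[CH:1]=[CH2:7].CN(C)C(=O)[CH:8]=[CH2:3]>>CO[C@H:9]1[CH:5]=[CH:1][CH2:7][C@@H:8](C(=O)N(C)C)[CH2:3]1`. The methoxy group sits on C9, a terminal carbon of the diene `[CH2:7]=[CH:1]/[CH:5]=[CH:9]/OC`, and C7 is the other terminus. The dimethylcarbamoyl group sits on C8 of the alkene `[CH2:3]=[CH:8]C(=O)N(C)C`, and C3 is an unsubstituted methylene end. Two bonds form, C7-C8 and C9-C3, and a ring of six atoms closes.

What changes in the other member? Only the group on C8: the cyano member has `C=CC#N` as its alkene, with the cyano group where the dimethylcarbamoyl group stood. The group that varies stands directly on an atom that gains a bond.

What should that swap do? The forecaster reasoned that the cyano group would pull density from the alkene with no competing donor. It reasoned that the nitrogen lone pair would push density back into the carbonyl of the dimethylcarbamoyl group, and it judged that group a weaker acceptor than the cyano group. The alkene of the dimethylcarbamoyl member should then be less electron-poor, and its frontier-orbital gap to the diene should be larger. The forecaster thought the two methyl groups on nitrogen would raise the barrier further. The forecaster concluded that the cyano member should have the lower barrier, and it guessed a size for the gap.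

Here the level is ωB97M-V/def2-TZVP//B3LYP-D3(BJ)/def2-SVP in the gas phase, energies are told in electronic energy and a barrier is measured from the separated molecules, save where something else is named. The blind forecast that the cyano member would have the lower barrier does not hold: the barrier in electronic energy above the separated molecules at ωB97M-V/def2-TZVP//B3LYP-D3(BJ)/def2-SVP in the gas phase for the dimethylcarbamoyl member, 18.5 kcal/mol, is lower than that for the cyano member, 20.5 kcal/mol. How far apart do the two members stand? The barrier in electronic energy above the separated molecules at ωB97M-V/def2-TZVP//B3LYP-D3(BJ)/def2-SVP in the gas phase of the cyano member lies 2.0 kcal/mol above that of the dimethylcarbamoyl member. On the size of that gap, the blind forecast of 3.0 kcal/mol for the gap by which the cyano member would lie below the other, both barriers taken in electronic energy above the separated molecules at ωB97M-V/def2-TZVP//B3LYP-D3(BJ)/def2-SVP in the gas phase, came out 5.0 kcal/mol too large.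

What does each transition state look like? The reacting atoms form a ring of six atoms in each member. The dimethylcarbamoyl member has an endo transition state with its amide carbonyl group s-cis to the reacting C8-C3 double bond, and the cyano member has an endo transition state.

How far has each bond come there? That question needs a yardstick: by bond order is meant the Wiberg bond order in the IAO basis, by charge the IAO charge, at B3LYP-D3(BJ)/def2-SVP. The bond to ask about next is C7-C8, which forms at the very atom bearing the varied group. Then comes C9-C3, which forms at the unsubstituted end, and then the charges on the four carbons of these two bonds. The two members are about the same in the share of its change in bond order that C7-C8 has made, the share of its change in bond order that C9-C3 has made, the charge on C7, the charge on C9, the charge on C8 and the charge on C3, all at the transition state. Within the cyano member, C9-C3 and C7-C8 are about equally far along at the transition state of the cyano member.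

Where does the saddle point lie on the path? The transition state is early in both members. And where does the step end? The reaction energy in electronic energy between the separate, relaxed molecules of the two sides at ωB97M-V/def2-TZVP//B3LYP-D3(BJ)/def2-SVP in the gas phase for the dimethylcarbamoyl member, -42.4 kcal/mol, and that for the cyano member, -42.5 kcal/mol, are about the same.

One check remains: how much does the barrier comparison depend on the method? The barrier in electronic energy above the separated molecules at B3LYP-D3(BJ)/def2-SVP in the gas phase for the cyano member, 14.7 kcal/mol, is higher than that for the dimethylcarbamoyl member, 12.2 kcal/mol.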